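The phenyl member: `c1ccc([CH:5]=[N+:1]=[N-:4])cc1.COC[C:9]#[CH:8]>>COC[C:9]1=[CH:8][C@H:5](c2ccccc2)[N:1]=[N:4]1`. The hydrogen member: `[CH2:5]=[N+:1]=[N-:4].COC[C:9]#[CH:8]>>COC[C:9]1=[CH:8][CH2:5][N:1]=[N:4]1`. One class holds both reactions shown: taken from left to right as drawn, either one is a 1,3-dipolar cycloaddition of a diazo compound to an alkyne.

Same in both: the alkyne on the left-hand side, its terminal carbon C8 carrying a hydrogen and its inner carbon C9 carrying the methoxymethyl group. Beside it stands the diazo compound, an open chain of three atoms, C5, N1 and N4, with a formal plus charge on N1 and a formal minus charge on N4. The right-hand side is one uncharged molecule with a ring of five atoms: C5, N1, N4, C9, C8. Two bonds are new there, C5-C8 and N4-C9. No bond is gone outright: C5-N1 drops to a single bond, and the triple bond C8-C9 is a double bond in the ring. The one changed group sits on C5: the phenyl member has a phenyl group there, the hydrogen member a hydrogen in its place. That puts it directly on an atom whose bonds change, on each side: at the end of the chain on the left, on the ring carbon between N1 and C8 on the right. In the phenyl member, that ring carbon is a stereocentre as drawn.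

One definition serves both members: right-hand side less left-hand side, taken between the separate, relaxed molecules of the two sides; what is compared throughout is the electronic reaction energy in the gas phase; reactants and products keep the structures optimised at B3LYP-D3(BJ)/def2-SVP, at whichever level their energy is computed; which member has the lower, that is the more negative, reaction energy is said only for differences above 1.0 kcal/mol. For the reaction energy at B3LYP-D3(BJ)/def2-SVP the calculation returns -50.5 kcal/mol for the phenyl member and -56.9 kcal/mol for the hydrogen member; the hydrogen member's reaction energy is the lower of the two, by 6.4 kcal/mol. At ωB97M-V/def2-TZVP, -54.5 kcal/mol is computed as the reaction energy of the phenyl member, -58.9 kcal/mol as that of the hydrogen member; the two differ by 4.4 kcal/mol, with the hydrogen member the lower. The difference, the hydrogen member's reaction energy less the phenyl member's, is itself a reaction energy: that of a formal exchange, the hydrogen member's reaction run forwards and the phenyl member's run backwards. As the level changes, the phenyl member's reaction energy shifts by -4.0 kcal/mol, the hydrogen member's by -2.0 kcal/mol; the difference reads -6.4 kcal/mol at B3LYP-D3(BJ)/def2-SVP and -4.4 kcal/mol at ωB97M-V/def2-TZVP and so changes by 2.0 kcal/mol. For this class the count runs over 566 pairs, which draw on 491 reactions: the median sizes are 2.5 kcal/mol for the shift of a reaction energy and 0.5 kcal/mol for the change of a difference; in eight pairs out of ten the change stays at 1.4 kcal/mol or less; a lower member is named at B3LYP-D3(BJ)/def2-SVP in 448 pairs; at ωB97M-V/def2-TZVP that member stays lower in 405, gives way in 11, and the call is too close in 32; this pair is one of the pairs counted for the class. If a pair is a new one of this class, the difference at B3LYP-D3(BJ)/def2-SVP serves as the estimate at ωB97M-V/def2-TZVP, to within 1.4 kcal/mol eight times out of ten; in 405 of the 448 ranked pairs the lower member stays the same; single reaction energies are shifted at least twice as much, 2.5 kcal/mol against 0.5 kcal/mol in the median; the 1.4 kcal/mol reflects how the differences scatter, not how accurate either level is. In this pair the difference changes by 2.0 kcal/mol, outside the rule's 1.4 kcal/mol; the hydrogen member stays the lower member, at B3LYP-D3(BJ)/def2-SVP and at ωB97M-V/def2-TZVP.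

How often such an estimate holds was counted on some computed cases of the class; for further cases it may hold less often.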